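I start from the drawing: `CC(=O)[CH:4]=[N+:1]=[N-:6].CC[N:3]=[C:7](C)C>>CC[N:3]1[N:6]=[N:1][C@H:4](C(C)=O)[C:7]1(C)C`. Now the groups around the reacting atoms. C4 carries one hydrogen and an acetyl group, and it is bonded to N1. N1 bears the formal plus charge. N6 bears the formal minus charge and sits at the end of the chain. In the other molecule, C7 carries two methyl groups and is doubly bonded to N3. N3 carries an ethyl group. Now the bonds. C4-C7 forms. N6-N3 forms. C4-N1 drops to a single bond. C7-N3 drops to a single bond. The product holds a five-membered ring.

As drawn, from left to right, this step is a 1,3-dipolar cycloaddition of a diazo compound to an imine.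

So I have one saddle point between these molecules. How high is it? And which number do I mean when I say "the barrier"? I fix the reference now. The setting, unless another is named: electronic energy, ωB97M-V/def2-TZVP//B3LYP-D3(BJ)/def2-SVP, the gas phase, with a barrier measured from the separated molecules.

I begin with the bare energy. The calculation finds a 25.3 kcal/mol barrier in electronic energy above the separated molecules at ωB97M-V/def2-TZVP//B3LYP-D3(BJ)/def2-SVP in the gas phase.

Zero-point energy is the next kind. The saddle point then shows a 27.2 kcal/mol barrier in electronic energy with zero-point energy above the separated molecules at ωB97M-V/def2-TZVP//B3LYP-D3(BJ)/def2-SVP in the gas phase. I also note the shift at the geometry's level: going from electronic energy to electronic energy with zero-point energy at B3LYP-D3(BJ)/def2-SVP in the gas phase raises the barrier, counted from the separated molecules, by 1.9 kcal/mol.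

I move on to enthalpy. Here I write down a 26.2 kcal/mol barrier in enthalpy above the separated molecules at ωB97M-V/def2-TZVP//B3LYP-D3(BJ)/def2-SVP in the gas phase. The matching shift is plain: going from electronic energy to enthalpy at B3LYP-D3(BJ)/def2-SVP in the gas phase moves the barrier, counted from the separated molecules, by 0.9 kcal/mol: the two values count as about the same.

Next I get a 41.4 kcal/mol barrier in free energy (harmonic, 1 atm) above the separated molecules at ωB97M-V/def2-TZVP//B3LYP-D3(BJ)/def2-SVP in the gas phase. In shift form, going from electronic energy to free energy (harmonic, 1 atm) at B3LYP-D3(BJ)/def2-SVP in the gas phase raises the barrier, counted from the separated molecules, by 16.1 kcal/mol.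

Then the soft vibrations need a decision. The treatment of low modes after Grimme gives each vibration an entropy between that of a harmonic oscillator and that of a free rotor, closer to the rotor the softer the vibration, and it keeps zero-point energy and enthalpy harmonic. With it I have a 41.6 kcal/mol barrier in free energy (low modes after Grimme, 1 atm) above the separated molecules at ωB97M-V/def2-TZVP//B3LYP-D3(BJ)/def2-SVP in the gas phase.

Now I change the standard state. The harmonic route gives a 39.5 kcal/mol barrier in free energy (harmonic, 1 M) above the separated molecules at ωB97M-V/def2-TZVP//B3LYP-D3(BJ)/def2-SVP in the gas phase. The Grimme route gives a 39.7 kcal/mol barrier in free energy (low modes after Grimme, 1 M) above the separated molecules at ωB97M-V/def2-TZVP//B3LYP-D3(BJ)/def2-SVP in the gas phase.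

I go back to electronic energy and change the method alone. Keeping the structures of the saddle point and of the minima on both sides as B3LYP-D3(BJ)/def2-SVP gave them, the barrier in electronic energy above the separated molecules in the gas phase is 21.4 kcal/mol at B3LYP-D3(BJ)/def2-SVP, 19.9 kcal/mol at B3LYP-D3(BJ)/6-31G(d), 24.4 kcal/mol at M06-2X/6-311+G(d,p) and 25.3 kcal/mol at ωB97M-V/def2-TZVP. I take the shifts one at a time. With B3LYP-D3(BJ)/def2-SVP as the reference, B3LYP-D3(BJ)/6-31G(d)//B3LYP-D3(BJ)/def2-SVP gives a barrier, counted from the separated molecules, that is 1.5 kcal/mol lower, in electronic energy in the gas phase. The next one is this: with B3LYP-D3(BJ)/def2-SVP as the reference, M06-2X/6-311+G(d,p)//B3LYP-D3(BJ)/def2-SVP gives a barrier, counted from the separated molecules, that is 3.0 kcal/mol higher, in electronic energy in the gas phase.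

The medium comes last. I try acetonitrile. With one model, at B3LYP-D3(BJ)/def2-SVP, in electronic energy, a conductor-like polarizable continuum model of acetonitrile in place of the gas phase raises the barrier, counted from the separated molecules, by 2.4 kcal/mol. With the other, at B3LYP-D3(BJ)/def2-SVP, in electronic energy, the SMD (solvation model based on density) continuum model of acetonitrile in place of the gas phase raises the barrier, counted from the separated molecules, by 1.8 kcal/mol. Then I try toluene. With one model, at B3LYP-D3(BJ)/def2-SVP, in electronic energy, a conductor-like polarizable continuum model of toluene in place of the gas phase raises the barrier, counted from the separated molecules, by 1.3 kcal/mol. With the other, at B3LYP-D3(BJ)/def2-SVP, in electronic energy, the SMD (solvation model based on density) continuum model of toluene in place of the gas phase raises the barrier, counted from the separated molecules, by 1.4 kcal/mol.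

Where does the step lead? The step has a -9.7 kcal/mol reaction energy in electronic energy between the minima at the two ends of the path at B3LYP-D3(BJ)/def2-SVP in the gas phase. It has a -15.3 kcal/mol reaction energy in electronic energy between the minima at the two ends of the path at ωB97M-V/def2-TZVP//B3LYP-D3(BJ)/def2-SVP in the gas phase.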